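The bonds that have to be made and broken stand in the labels of `O=[C:8]([N:2]=[N+:7]=[N-:9])[c:1]1cccc(C2CCCC2)c1>>[N:9]#[N:7].O=[C:8]=[N:2][c:1]1cccc(C2CCCC2)c1`: C1-N2 forms, C1-C8 breaks and N2-N7 breaks.

The step drawn here, read from left to right, is a Curtius rearrangement.

What is the starting molecule? It is an acyl azide, meta-cyclopentylbenzoyl azide. Its chain of three nitrogens runs from N2 through N7 to N9. N2 is bonded to the carbonyl carbon C8, N7 bears a formal positive charge and N9 bears a formal negative charge. C8 has three partners: a doubly bound oxygen, N2 and the ring carbon C1.

Which groups stand on or next to the reacting atoms? C1 belongs to a benzene ring, and its two ring neighbours each carry a hydrogen. The cyclopentyl group, a saturated ring of five carbons, is attached to the ring carbon meta to C1, two bonds away from it along the ring. C8 and N2 carry no hydrogen. The oxygen on C8 is unlabelled, and the drawn reaction keeps it on that carbon.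

What becomes of the carbon framework? On the left C1 is bonded to C8, and on the right it is bonded to N2. The benzene ring with its cyclopentyl group has changed partners, from carbon to nitrogen. C8-N2 rises to a double bond, and C8 ends with two double bonds, one to oxygen and one to nitrogen.

What becomes of the nitrogen chain? N2-N7 breaks, and the two outer atoms of the chain leave as a separate molecule. N7-N9 rises to a triple bond, which gives dinitrogen, with no formal charge on either atom.

What stands on the right, then? There are two neutral molecules. One is dinitrogen. The other is an aryl isocyanate, in which N2 is bonded to C1 and doubly bonded to C8, and the cyclopentyl group stays meta to C1. One molecule goes in and two come out, and five bonds among five labelled atoms change in the same step.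

Counted from the minimum at the reactant end of the path, the energies are electronic, at B3LYP-D3(BJ)/def2-SVP in the gas phase; how far a bond has come is measured by the share made of its change in Wiberg bond order from end to end of the path. 40.9 kcal/mol up to the saddle point, -46.2 kcal/mol from end to end of the path. The saddle point has C1-N2 at 2.12 Å (bond order 0.18), C1-C8 at 1.56 Å (bond order 0.81) and N2-N7 at 1.77 Å (bond order 0.51).

There the three forming and breaking bonds have come 34% of their way on the mean; in its class, 165 steps computed alike, the median is 35% and eight of ten lie between 33% and 36%: this step lies at the lower edge of that span, within a point of its end. These steps split at their median reaction energy, -47.7 kcal/mol: the more downhill half has its saddle points at a median of 35%, the other half at 35%: within a point of each other: in this class the two halves do not part; this step is of the less downhill half. Three classes computed alike, in the order of their median reaction energies, each with that median and with the median of how far the bonds have come at its saddle points: this step's own class, 165 steps: -47.7 kcal/mol, 35%; 165 steps of the kind a hetero-Diels-Alder reaction of a heterodiene with an alkene: -29.0 kcal/mol, 35%; 409 steps of the kind a retro-hetero-Diels-Alder loss of carbon dioxide from a 3,6-dihydro-2-pyranone to a diene: -0.4 kcal/mol, 53%. A next step of this step's class has 2 points to allow for around the class's median: eight of ten or more of its steps keep within that. With the geometries unchanged, a better level, ωB97M-V/def2-TZVP, gives this step a barrier of 31.7 kcal/mol and a reaction energy of -54.2 kcal/mol. At ωB97M-V/def2-TZVP the median reaction energy for this step's class would be about -56 kcal/mol in place of -47.7 kcal/mol.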